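I start at the reactant end of the path, with every bond as drawn. The reaction is `C/[CH:1]=[N:9]\[O:6]O>>C/[C:1](=[N:9]\[H])[O:6]O`. I read the left side atom by atom. C1 carries a methyl group and H1, and a double bond joins it to N9. N9 is bonded to O6. O6 carries a hydroxy group. Now the right side. C1 still carries the methyl group, and the double bond to N9 is still drawn. The former H1 now sits on N9, and O6 now sits on C1. The hydroxy group stays on O6.

I write down the changes. The new bonds are N9-H1 and C1-O6. The bonds lost are C1-H1 and O6-N9. So two bonds form and two break. H1 moves from C1 to N9. O6 moves from N9 to C1. The reacting atoms are C1, H1, N9 and O6, and at the transition state they form a ring of four atoms.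

Three things stay open for me. Do the four bonds change together, or one after the other? Where on the path does the transition state lie? How high is it? I take them in turn, walking the path forward.

I fix my terms now. Barriers are counted from the minimum at the reactant end of the path; unless something else is named they are given in electronic energy, in the gas phase, at B3LYP-D3(BJ)/def2-SVP. I fix one term more: by bond order is meant the Wiberg bond order in the IAO basis.

I pick a point near the start of the stretch. I want two things there: where H1 stands relative to C1 and N9, and where O6 stands relative to N9 and C1. At 2% of the stretch of the path in which the bonds change the electronic energy at B3LYP-D3(BJ)/def2-SVP in the gas phase is 19.3 kcal/mol above the minimum at the reactant end of the path, with N9-H1 at 1.97 Å (bond order 0.00), C1-O6 at 2.33 Å (0.01), C1-H1 at 1.10 Å (0.90), O6-N9 at 1.74 Å (0.82).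

I settle the sequence next, bond by bond. Together, or one after the other? The path has a single stage. Along the path O6-N9 changes before N9-H1, and along the path N9-H1 changes before C1-O6. Along the path C1-O6 lags behind C1-H1. I want marks on the path for the two oxygen bonds. O6-N9 is half changed at 27% of the stretch of the path in which the bonds change, and C1-O6 is half changed at 74% of that stretch.

Now I walk on to the top of the climb. Where does it lie? The transition state lies at 52% of that stretch. Judged by how far the bond changes have come, the transition state is central. Which bond has come furthest at that spot? O6-N9 is further along than C1-H1 at the transition state, and at the transition state, N9-H1 is less advanced than C1-H1. N9-H1 is further along than C1-O6 at the transition state.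

How high is the top? The climb comes out as a barrier in electronic energy above the minimum at the reactant end of the path at B3LYP-D3(BJ)/def2-SVP in the gas phase that comes to 81.8 kcal/mol. Beside it stands a barrier in electronic energy above the minimum at the reactant end of the path at ωB97M-V/def2-TZVP//B3LYP-D3(BJ)/def2-SVP in the gas phase that comes to 78.4 kcal/mol.

I look once more at H1 and O6, now at that spot. At 52% of the stretch of the path in which the bonds change the electronic energy at B3LYP-D3(BJ)/def2-SVP in the gas phase is 81.8 kcal/mol above the minimum at the reactant end of the path, with N9-H1 at 1.40 Å (bond order 0.31), C1-O6 at 2.09 Å (0.19), C1-H1 at 1.34 Å (0.42), O6-N9 at 2.17 Å (0.30). The point at 52% of that stretch is not the path's end: its energy stands 113.9 kcal/mol above the minimum at the product end of the path. The step has a -32.1 kcal/mol reaction energy in electronic energy between the minima at the two ends of the path at B3LYP-D3(BJ)/def2-SVP in the gas phase.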